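`CC[C:5]#[N+:8][CH2-:4].c1csc([C:1]#[CH:7])c1`

The bonds C5-C1 and C4-C7 have to be made in `CC[C:5]#[N+:8][CH2-:4].c1csc([C:1]#[CH:7])c1>>CC[C:5]1=[N:8][CH2:4][CH:7]=[C:1]1c1cccs1`: which atoms do they join, what else changes in the drawing, and how high is the barrier of the step?

The step drawn here, read from left to right, is a 1,3-dipolar cycloaddition of a nitrile ylide to an alkyne.

The ylide is a chain of three heavy atoms, C5, N8 and C4. C5 carries an ethyl group and is triply bonded to N8, which bears the formal positive charge. N8 is singly bonded to C4, a methylene end with the formal negative charge. The alkyne is terminal: C7 carries one hydrogen, and C1 carries a thiophene ring, bound through the ring carbon next to sulfur. The new bonds C5-C1 and C4-C7 close a five-membered ring of C5, N8, C4, C7 and C1. No bond breaks in the drawing. C1-C7 is a triple bond in the alkyne and a double bond in the product. The carbon-nitrogen triple bond of the ylide appears in the product as a carbon-nitrogen double bond within the ring. The product is drawn neutral at every atom.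

The barriers told here are electronic energies, all at B3LYP-D3(BJ)/def2-SVP; the geometries are those optimised in the gas phase, and a solvent model enters by single-point energies on them; the zero of every barrier is the separated molecules. The barrier of this step is 3.9 kcal/mol in the gas phase, 4.9 kcal/mol in a conductor-like polarizable continuum model of toluene: the change of medium shifts the barrier by +1.0 kcal/mol. Across the 305 steps counted in this class, eight of ten shifts lie from +0.6 kcal/mol to +1.4 kcal/mol, around a median of +1.0 kcal/mol; this step is one of the counted; it lies within that span. Turning to a further step of this class, add 1.0 kcal/mol to the value in the gas phase, and the result estimates that step's barrier in the conductor-like model of toluene, plus or minus 0.4 kcal/mol (so far does the span reach from its median); the margin is on the shift alone, not on how true the continuum model is. For the step at hand, 3.9 kcal/mol plus 1.0 kcal/mol gives 4.9 kcal/mol, the very value computed in the conductor-like model of toluene, to the tenth; the barrier in the gas phase, left as it is, lies 1.0 kcal/mol from the value computed in the conductor-like model of toluene.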